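The labels on `[CH2:7]=[O+:3][O-:9].CC(=O)/[CH:8]=[CH:1]/Cl>>CC(=O)[C@H:8]1[CH2:7][O:3][O:9][C@@H:1]1Cl` name the two bonds to be made, C7-C8 and O9-C1. The step drawn here, read from left to right, is a 1,3-dipolar cycloaddition of a carbonyl oxide to an alkene. Two molecules stand on the left. The carbonyl oxide is a chain of three atoms: C7, a methylene carbon, is double-bonded to O3, which carries the formal positive charge, and O3 is joined to O9, which carries the formal negative charge. The alkene has its double bond between C8 and C1, drawn trans: C8 bears an acetyl group and one hydrogen, and C1 bears a chlorine atom and one hydrogen. One neutral molecule stands on the right, a five-membered ring of C7, O3, O9, C1 and C8, with its two oxygen atoms adjacent. No bond is gone entirely: C7-O3 drops to a single bond, and C8-C1 drops to a single bond. C8 and C1 are drawn as stereocentres in the product. The energies are electronic, in the gas phase; the geometries come from B3LYP-D3(BJ)/def2-SVP and stay the same at both levels; reaction energies are differences between the separate, relaxed molecules of the two sides. This step's reaction energy is -66.8 kcal/mol at B3LYP-D3(BJ)/def2-SVP and -60.1 kcal/mol at B3LYP-D3(BJ)/def2-TZVP; that is a shift of +6.7 kcal/mol. Within the class, over 241 counted steps, the same change of level shifts the reaction energy by +7.1 kcal/mol in the median, by +6.5 kcal/mol to +8.1 kcal/mol in eight of ten; this step, one of those counted, lies inside that span. Given a further step of the class, add 7.1 kcal/mol to the value at B3LYP-D3(BJ)/def2-SVP, and the result estimates that step's reaction energy at B3LYP-D3(BJ)/def2-TZVP, give or take 1.0 kcal/mol, that span's farthest reach from its median; the margin is on the shift between the two levels alone, not on how accurate either level is. For this step the rule yields -66.8 kcal/mol plus 7.1 kcal/mol, that is -59.7 kcal/mol; the calculation at B3LYP-D3(BJ)/def2-TZVP has -60.1 kcal/mol, a gap of 0.4 kcal/mol, inside the margin. B3LYP-D3(BJ)/def2-TZVP puts this step's reaction energy too high: on the same geometries ωB97M-V/def2-TZVP gives -70.5 kcal/mol.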